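What happens, bond by bond, when this dicyano compound gives off ethylene, and how far does its barrier depend on the kind of calculation?

Let us begin with the drawing and with what sits on and next to the reacting atoms: `N#C[C:1]1=[C:2](C#N)[C@@:3]2(C3OCCO3)[CH:5]=[CH:9][C@@H:8]1[CH2:11][CH2:6]2>>N#C[c:1]1[c:2](C#N)[c:3](C2OCCO2)[cH:5][cH:9][cH:8]1.[CH2:11]=[CH2:6]`. The step drawn here, read from left to right, is a retro-Diels-Alder loss of an alkene from a bicyclooctadiene to an arene.

The reactant has two bridgeheads, C3 and C8, joined by three bridges. C3 carries no hydrogen; its substituent is a dioxolane ring, attached through the ring carbon that stands between the two oxygens. C8 carries a hydrogen. One bridge is the double bond C2-C1, and each of these two carbons bears a cyano group; C2 is bound to C3, and C1 is bound to C8. Another bridge is the double bond C5-C9, with a hydrogen on each carbon; C5 is bound to C3, and C9 is bound to C8. The remaining bridge is saturated: two methylene groups, C6 and C11, joined by a single bond, with C6 bound to C3 and C11 bound to C8.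

Two bonds break, C3-C6 and C8-C11, and no new connection between atoms appears. C6 and C11 leave as one molecule, ethylene, in which C11-C6 rises to a double bond. The carbons C1, C2, C3, C5, C9 and C8 form a ring in the reactant as well, and in the product this ring is the arene. Its bonds C3-C2, C3-C5, C1-C8 and C8-C9, single in the reactant, gain double-bond character, while C2-C1 and C9-C5, double in the reactant, become arene ring bonds. The dioxolane ring and the two cyano groups now stand on three neighbouring arene carbons, and C5, C9 and C8 each bear a hydrogen.

Counted from the reactant at its lowest located minimum: electronic energies, gas phase, geometries from B3LYP-D3(BJ)/def2-SVP throughout. 31.2 kcal/mol at B3LYP-D3(BJ)/def2-SVP, 37.7 kcal/mol at ωB97M-V/def2-TZVP: this step's barrier moves by +6.5 kcal/mol between the two. The class's own record, 112 steps computed alike: a median move of +6.6 kcal/mol, eight of ten from +5.8 kcal/mol to +7.9 kcal/mol: this step lies inside that span. For a next step of this class computed alike: add the class's median to the barrier at B3LYP-D3(BJ)/def2-SVP and allow for 1.3 kcal/mol: in eight of ten or more of these steps the sum lay that near the barrier at ωB97M-V/def2-TZVP. For this step too the sum came within the allowance: 37.8 kcal/mol, 0.1 kcal/mol from its barrier at ωB97M-V/def2-TZVP; with nothing added the two barriers lie 6.5 kcal/mol apart; this step is itself among the 112 steps counted.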